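`C1CC1[N+:4](=[CH2:8])[O-:6].C[C:2]#[C:3]C=O`

Five atoms, C8, N4, O6, C2 and C3, form the ring in which the bonds change in the reaction `C1CC1[N+:4](=[CH2:8])[O-:6].C[C:2]#[C:3]C=O>>C[C:2]1=[C:3](C=O)[CH2:8][N:4](C2CC2)[O:6]1`. As drawn, from left to right, this step is a 1,3-dipolar cycloaddition of a nitrone to an alkyne. In the left-hand molecule, C8 is a methylene end bonded to N4, and N4 also carries O6 and a cyclopropyl group. In the other molecule, C2 bears a methyl group, C3 bears a formyl group, and a triple bond joins the two. Two new bonds close the ring: C8-C3 forms and O6-C2 forms. In the same step C8-N4 drops to a single bond, and C3-C2, triple as drawn on the left, is double in the product.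

How high does the saddle point stand above the two separated molecules? How much of the answer depends on the kind of energy quoted, and how much on the level?

The level is ωB97M-V/def2-TZVP//B3LYP-D3(BJ)/def2-SVP in the gas phase and the energies are given in electronic energy, unless something else is named; a barrier is counted from the separated molecules. The calculation finds a barrier in electronic energy above the separated molecules at ωB97M-V/def2-TZVP//B3LYP-D3(BJ)/def2-SVP in the gas phase that comes to 9.6 kcal/mol.

The zero-point term is the first addition to the bare electronic energy, and with it the step has a barrier in electronic energy with zero-point energy above the separated molecules at ωB97M-V/def2-TZVP//B3LYP-D3(BJ)/def2-SVP in the gas phase that comes to 11.1 kcal/mol. Going from electronic energy to electronic energy with zero-point energy at B3LYP-D3(BJ)/def2-SVP in the gas phase raises the barrier, counted from the separated molecules, by 1.5 kcal/mol.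

The enthalpy of activation is the enthalpy of the saddle point minus that of the separated molecules, with the vibrational and thermal terms included on both sides. For this step the enthalpy comes out as a barrier in enthalpy above the separated molecules at ωB97M-V/def2-TZVP//B3LYP-D3(BJ)/def2-SVP in the gas phase that comes to 10.5 kcal/mol. Going from electronic energy to enthalpy at B3LYP-D3(BJ)/def2-SVP in the gas phase moves the barrier, counted from the separated molecules, by 0.9 kcal/mol, which counts as about the same.

Free energy is the next kind to consider, and the harmonic treatment yields a barrier in free energy (harmonic, 1 atm) above the separated molecules at ωB97M-V/def2-TZVP//B3LYP-D3(BJ)/def2-SVP in the gas phase that comes to 24.7 kcal/mol. Going from electronic energy to free energy (harmonic, 1 atm) at B3LYP-D3(BJ)/def2-SVP in the gas phase raises the barrier, counted from the separated molecules, by 15.1 kcal/mol.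

The treatment of the low modes is the next choice. With the low modes after Grimme, the calculation arrives at a barrier in free energy (low modes after Grimme, 1 atm) above the separated molecules at ωB97M-V/def2-TZVP//B3LYP-D3(BJ)/def2-SVP in the gas phase that comes to 24.6 kcal/mol. Going from electronic energy to free energy (low modes after Grimme, 1 atm) at B3LYP-D3(BJ)/def2-SVP in the gas phase raises the barrier, counted from the separated molecules, by 15.0 kcal/mol.

The standard state remains. On the molar scale, the harmonic treatment yields a barrier in free energy (harmonic, 1 M) above the separated molecules at ωB97M-V/def2-TZVP//B3LYP-D3(BJ)/def2-SVP in the gas phase that comes to 22.8 kcal/mol. Going from electronic energy to free energy (harmonic, 1 M) at B3LYP-D3(BJ)/def2-SVP in the gas phase raises the barrier, counted from the separated molecules, by 13.2 kcal/mol. With the low modes after Grimme on that same scale, the step has a barrier in free energy (low modes after Grimme, 1 M) above the separated molecules at ωB97M-V/def2-TZVP//B3LYP-D3(BJ)/def2-SVP in the gas phase that comes to 22.7 kcal/mol. Going from electronic energy to free energy (low modes after Grimme, 1 M) at B3LYP-D3(BJ)/def2-SVP in the gas phase raises the barrier, counted from the separated molecules, by 13.1 kcal/mol.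

The structures can also stay fixed while the method of the single-point energy is exchanged. The barrier in electronic energy above the separated molecules in the gas phase, always with the saddle point and the minima on both sides as optimised at B3LYP-D3(BJ)/def2-SVP, comes to 5.1 kcal/mol at B3LYP-D3(BJ)/def2-SVP, 7.1 kcal/mol at M06-2X/6-31G(d), 10.4 kcal/mol at ωB97X-D/6-311+G(d,p), 7.4 kcal/mol at ωB97X-D/def2-SVP and 9.6 kcal/mol at ωB97M-V/def2-TZVP.

Each of these can be set against the level of the geometries themselves. To begin with, set against B3LYP-D3(BJ)/def2-SVP, M06-2X/6-31G(d)//B3LYP-D3(BJ)/def2-SVP raises the barrier, counted from the separated molecules, by 2.0 kcal/mol, both in electronic energy in the gas phase. Next, set against B3LYP-D3(BJ)/def2-SVP, ωB97X-D/def2-SVP//B3LYP-D3(BJ)/def2-SVP raises the barrier, counted from the separated molecules, by 2.3 kcal/mol, both in electronic energy in the gas phase. Finally, set against B3LYP-D3(BJ)/def2-SVP, ωB97X-D/6-311+G(d,p)//B3LYP-D3(BJ)/def2-SVP raises the barrier, counted from the separated molecules, by 5.3 kcal/mol, both in electronic energy in the gas phase.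

The path ends in the ring of `CC1=C(C=O)CN(C2CC2)O1`. The step shows a reaction energy in electronic energy between the minima at the two ends of the path at B3LYP-D3(BJ)/def2-SVP in the gas phase that comes to -47.9 kcal/mol. It also has a reaction energy in electronic energy between the minima at the two ends of the path at ωB97M-V/def2-TZVP//B3LYP-D3(BJ)/def2-SVP in the gas phase that comes to -50.9 kcal/mol.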